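I am looking at this step, `C[C@H:9](c1ccc(Br)cc1)/[CH:8]=[CH:5]\[CH:3]=[CH2:6]>>C/[C:9](c1ccc(Br)cc1)=[CH:8]\[CH:5]=[CH:3]/[CH3:6]`: how does it run, and how high is its barrier?

Let us take it slowly and begin with the drawing. C9 carries a methyl group, a ring with bromine opposite the point of attachment, and H9. C9 is also joined to C8, and C8 carries only a hydrogen beside its link to C5. In the chain, C8-C5 is drawn as a double bond, C5-C3 as a single bond and C3-C6 as a double bond, which leaves C6 as a methylene end. On the right of the arrow, C9 has lost H9 and C6 has become a methyl end. So H9-C9 breaks and H9-C6 forms. C9-C8 and C5-C3 each rise to a double bond, while C8-C5 and C3-C6 each drop to a single bond. The step drawn here, read from left to right, is a [1,5]-sigmatropic hydrogen shift.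

What could one say from the structures alone? The forecaster reasoned that the aryl ring and the methyl group on C9 would weaken the breaking bond, and that the carbon left behind would gain partial radical and cationic character. It reasoned that the new C9-C8 double bond should make the step exothermic and pull the barrier down. The forecaster inferred a figure for the barrier from these two effects. The forecaster expected the transition state to be central, with H9 roughly midway between C9 and C6. It reasoned that H9-C9 would lead, because H9 was bonded to C9 from the outset and the bond to C6 would develop only once H9 was moving. The forecaster pictured a single transition state with no intermediate, and it concluded that the path would run in one stage.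

Now to the calculation. Unless something else is named, an energy here is an electronic energy at B3LYP-D3(BJ)/def2-SVP in the gas phase and a barrier is counted from the minimum at the reactant end of the path. Throughout, by bond order is meant the Wiberg bond order in the IAO basis.

Keep your eye on H9 and its two bonds, H9-C9 and H9-C6. 51% into the stretch of the path in which the bonds change, the electronic energy at B3LYP-D3(BJ)/def2-SVP in the gas phase stands at 32.0 kcal/mol above the minimum at the reactant end of the path; H9-C6 is 1.48 Å long (bond order 0.40), H9-C9 is 1.38 Å long (0.51).

Where does the transition state lie? The transition state lies at 54% of the stretch of the path in which the bonds change. As to how far the bonds have come at that point, the blind forecast that the transition state would be central holds: the two forming and breaking bonds have made 49% of their change in bond order at the transition state, on average: by that measure (under 40% early, over 60% late) it is central; where it lies on the way, in per cent of the stretch, is another measure.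

Do H9-C9 and H9-C6 change together or one after the other? The blind forecast that H9-C9 would change before H9-C6 along the path does not hold: along the path H9-C9 and H9-C6 change together. H9-C9 has made half of its change by 53% of the stretch of the path in which the bonds change, and H9-C6 has made half of its change by 55% of that stretch. The blind forecast that the path would run in one stage holds: along the path the bonds change in one stage.

How high is the climb, then? The calculation gives a barrier of 36.8 kcal/mol at ωB97M-V/def2-TZVP//B3LYP-D3(BJ)/def2-SVP in the gas phase, in electronic energy, above the minimum at the reactant end of the path. Beside it stands a barrier of 32.3 kcal/mol at B3LYP-D3(BJ)/def2-SVP in the gas phase, in electronic energy, above the minimum at the reactant end of the path. The blind forecast of 31.0 kcal/mol for the barrier in electronic energy above the minimum at the reactant end of the path at B3LYP-D3(BJ)/def2-SVP in the gas phase turned out 1.3 kcal/mol too low, which counts as a hit.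

Past the transition state, look again at H9-C6 and H9-C9. 74% into the stretch of the path in which the bonds change, the electronic energy at B3LYP-D3(BJ)/def2-SVP in the gas phase stands at 22.8 kcal/mol above the minimum at the reactant end of the path; H9-C6 is 1.15 Å long (bond order 0.80), H9-C9 is 1.78 Å long (0.13). The point at 74% of that stretch is not the path's end: its energy stands 30.6 kcal/mol above the minimum at the product end of the path. For the step as a whole, the calculation finds a -7.8 kcal/mol reaction energy at B3LYP-D3(BJ)/def2-SVP in the gas phase, in electronic energy, between the minima at the two ends of the path.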